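On seeing the structures, the forecaster thought of a carboxyl group walking from one carbon to its neighbour while a small ring closes around it. The starting acid is `C[C@@H](/C=C\N)C(=O)O` and the product is `C[C@H]1[C@H](N)[C@@H]1C(=O)O`; with labels on the reacting atoms the step reads `C[C@H:9]([C:1](=O)O)/[CH:4]=[CH:2]\N>>C[C@H:9]1[C@H:2](N)[C@@H:4]1[C:1](=O)O`. In the reactant C9 carries a methyl group, the carboxyl carbon C1 and the alkene carbon C4. C4 is double-bonded to C2, and C2 carries the amino group. In the product C9, C2 and C4 make up a three-membered ring, and the carboxyl group stands on C4.

The forecaster reasoned that the amino group would push electron density toward C4, so that C4 should be a good landing site for the carboxyl carbon. It reasoned that this help would make the step cheaper than in a bare hydrocarbon. Even so, the forecaster expected a neutral shift tied to ring closure to cost well beyond an ordinary pericyclic reaction. The forecaster pictured the migrating carbon as bridging its two partners almost evenly at the saddle point. It thought that C1-C4 should be stretched a little further than C9-C1, because it judged the migration to be driven from the breaking side. With the migration pictured as partway through and the ring bond still open, the forecaster expected a transition state of central character.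

Now to what the calculation says, starting with geometry. The four reacting atoms C9, C1, C4 and C2 form a ring of four atoms at the saddle point, which has a single imaginary frequency of 386i cm-1. The bond to the migrating carbon's new partner comes out as C1-C4 at 1.49 Å at the transition state, against C1-C4 at 1.48 Å at the product end of the path. On that distance, the blind forecast of 2.10 Å for C1-C4 at the transition state came out 0.61 Å too long. The bond that the carboxyl carbon is leaving starts with C9-C1 at 1.52 Å at the reactant end of the path and the optimised saddle point has C9-C1 at 1.74 Å at the transition state. The forecast of 2.00 Å for C9-C1 came out 0.26 Å too long. The ring-closing contact is C9-C2 at 2.32 Å, to be set beside C9-C2 at 1.50 Å at the product end of the path.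

The motion along the imaginary mode can be split among these three bonds: of the stretching of the three forming and breaking bonds in the imaginary mode, C9-C1 makes up 87%, and of the stretching of the three forming and breaking bonds in the imaginary mode, C9-C2 makes up 10%.

Lengths tell only part of how far each bond has come, and bond orders add to them. A word on definitions: the bond orders are of Wiberg's kind, in the IAO basis and the charges are IAO charges, at B3LYP-D3(BJ)/def2-SVP. For the new bond to the carboxyl carbon, C1-C4 has made 89% of its change in bond order at the transition state. For the old one, C9-C1 has made 38% of its change in bond order. For the ring closure, C9-C2 has made 28% of its change in bond order. The former double bond shows a C4-C2 bond order of 1.10. As for sequence, along the path C9-C1 lags behind C1-C4, and along the path C1-C4 changes before C9-C2. The saddle point has a synchronicity of 0.64 at the transition state, and along the path the bonds change in one stage. Averaging over the bonds, on average the three forming and breaking bonds stand at 52% of their change in bond order at the transition state. That brings up the place of the saddle point on the path: the blind forecast that the transition state would be central holds: the saddle point is central.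

The charges on the two atoms that join can be followed as well. The carboxyl carbon carries 0.52 e on C1 at the reactant end of the path and 0.46 e on C1 at the transition state. Its new partner carries -0.25 e on C4 at the reactant end of the path and -0.21 e on C4 at the transition state.

What remains is the energy. The convention comes before the values: the level is M06-2X/def2-TZVP//B3LYP-D3(BJ)/def2-SVP in the gas phase and the energies are given in electronic energy, unless something else is named; a barrier is counted from the minimum at the reactant end of the path. Going from acid to cyclopropane gives a reaction energy of 8.5 kcal/mol in electronic energy between the minima at the two ends of the path at M06-2X/def2-TZVP//B3LYP-D3(BJ)/def2-SVP in the gas phase. The height of the climb was checked with three functionals. One of them yields a barrier of 71.6 kcal/mol in electronic energy above the minimum at the reactant end of the path at B3LYP-D3(BJ)/def2-SVP in the gas phase. A second yields a barrier of 73.7 kcal/mol in electronic energy above the minimum at the reactant end of the path at ωB97M-V/def2-TZVP//B3LYP-D3(BJ)/def2-SVP in the gas phase. The third, the reference of this text, yields a barrier of 72.3 kcal/mol in electronic energy above the minimum at the reactant end of the path at M06-2X/def2-TZVP//B3LYP-D3(BJ)/def2-SVP in the gas phase. For this climb, the blind forecast of 55.0 kcal/mol for the barrier in electronic energy above the minimum at the reactant end of the path at M06-2X/def2-TZVP//B3LYP-D3(BJ)/def2-SVP in the gas phase came out 17.3 kcal/mol too low.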